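I take the step as drawn: `COc1ccccc1[C:9]1=[CH:4][C@@H:5](C)[C:6](=[O:2])[CH2:7]1>>COc1ccccc1[C:9](/[CH:4]=[CH:5]\C)=[CH2:7].[C-:6]#[O+:2]`.

The forecaster reasoned that one concerted event would carry the whole change. The step drawn here, read from left to right, is a cheletropic loss of carbon monoxide from a cyclic ketone to a diene.

I read the ring next. It has five atoms: C9, C4, C5, C6 and C7. C6 is the carbonyl carbon, double-bonded to O2. C5 carries a methyl group and a hydrogen. C7 is a methylene. C9 carries the aryl ring with its ortho methoxy group, and C9 is double-bonded to C4. Two bonds break: C5-C6 and C7-C6. C6 leaves with O2 as carbon monoxide, and C6-O2 rises to a triple bond. In the chain that remains, C4-C9 drops to a single bond. C5-C4 rises to a double bond. C9-C7 rises to a double bond. That is the diene.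

Now I go back to the forecast. I keep to what the forecaster thought. The forecaster reasoned that stretching two carbon-carbon sigma bonds at once would set the price of the step. The aryl group on C9 should conjugate with the forming diene. The forecaster argued that this conjugation would trim the barrier. The methyl group on C5 should let C5-C6 run ahead. The forecaster expected C5-C6 to be the longer breaking bond. C7-C6 should lag at its unsubstituted methylene. The forecaster reasoned that the reaction would be uphill. The forecaster pictured the transition state past the midpoint with both bonds already long. The forecaster concluded that this would still be a central transition state.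

Now I turn to the calculation, one bond at a time. I begin with C5-C6. The calculation gives C5-C6 at 1.53 Å at the reactant end of the path. Next comes C5-C6 at 2.12 Å at the transition state. The forecast of 2.30 Å for C5-C6 was 0.18 Å too long.

I move to C7-C6. Its start is C7-C6 at 1.53 Å at the reactant end of the path. Then I see C7-C6 at 2.14 Å at the transition state. For this bond, the forecast of 2.10 Å for C7-C6 was 0.04 Å too short, which counts as a hit.

I check what kind of structure this is. It has a single imaginary frequency of 505i cm-1. Of the stretching of the two breaking bonds in the imaginary mode, C5-C6 makes up 49%.

Bond orders now: charges are IAO charges and bond orders are Wiberg bond orders in the IAO basis, at B3LYP-D3(BJ)/def2-SVP. The two bonds to C6 show a C5-C6 bond order of 0.39 at the transition state and a C7-C6 bond order of 0.40. Along the chain I find a C5-C4 bond order of 1.39, a C9-C7 bond order of 1.38 and a C4-C9 bond order of 1.38. Toward O2 there is a C6-O2 bond order of 2.24. C6 itself carries 0.39 e on C6 at the reactant end of the path and then 0.19 e on C6 at the transition state.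

How many stages does the path have? The path has a single stage. I look at the two bonds along it. Along the path C7-C6 and C5-C6 change together.

How far have they come at the saddle point? The two breaking bonds have made 59% of their change in bond order on average at the transition state. The blind forecast that the transition state would be central holds: this is a central transition state.

Now I need energies. Energies are given in electronic energy at ωB97M-V/def2-TZVP//B3LYP-D3(BJ)/def2-SVP in the gas phase, unless something else is named, and a barrier is counted from the minimum at the reactant end of the path. I start with the whole step. It comes to a 26.2 kcal/mol reaction energy in electronic energy between the minima at the two ends of the path at ωB97M-V/def2-TZVP//B3LYP-D3(BJ)/def2-SVP in the gas phase.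

I try the surrounding medium next. Going from the gas phase to the SMD (solvation model based on density) continuum model of toluene at B3LYP-D3(BJ)/def2-SVP, in electronic energy, raises the barrier, counted from the reactant at its lowest located minimum, by 2.5 kcal/mol. Going from the gas phase to the SMD (solvation model based on density) continuum model of acetonitrile at B3LYP-D3(BJ)/def2-SVP, in electronic energy, raises the barrier, counted from the reactant at its lowest located minimum, by 3.2 kcal/mol.

Last comes the height itself, method by method. On the geometries optimised at B3LYP-D3(BJ)/def2-SVP, the saddle point's and those of the minima on both sides, the barrier in electronic energy above the minimum at the reactant end of the path in the gas phase comes to 59.3 kcal/mol at B3LYP-D3(BJ)/def2-SVP, 57.2 kcal/mol at B3LYP-D3(BJ)/6-31G(d), 66.5 kcal/mol at PBE0-D3(BJ)/def2-SVP, 67.6 kcal/mol at ωB97X-D/def2-SVP and 61.2 kcal/mol at ωB97M-V/def2-TZVP. The blind forecast of 44.0 kcal/mol for the barrier in electronic energy above the minimum at the reactant end of the path at ωB97M-V/def2-TZVP//B3LYP-D3(BJ)/def2-SVP in the gas phase was 17.2 kcal/mol too low.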